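The forecaster's first thought would be an insertion. It pictured the carbonyl group of the acid going in between the amidine carbon and the dimethylamino nitrogen. I note that and look at the structures myself before going on.

I have two reactants, `O[CH:4]=[O:6]` and `[H]/N=[C:3](\C)[N:8](C)C`. I have one product, `[H]/N=[C:3](/C)[O:6][CH:4](O)[N:8](C)C`. I compare the drawings. In the reactant N8 is bonded to C3. In the product it is bonded to C4. So N8-C4 forms and N8-C3 breaks. O6 is doubly bonded to C4 in the acid. In the product it bridges C4 and C3. So C3-O6 forms, and C4-O6 drops to a single bond. The reacting atoms are C3, N8, C4 and O6, a ring of four atoms at the transition state.

Now the forecaster's way to a barrier. The forecaster reasoned that a ring this small would be costly to reach. It thought the lone pair on N8 was shared with the amidine, so that the bond from N8 to C3 would have partial double-bond character and be expensive to break. That lone pair would also have to turn out of conjugation to reach C4. The forecaster judged the acid's carbon to be only a middling electrophile, because it thought the hydroxyl group would feed electrons into it. It expected some relief from polar stabilisation at the transition state. From all this it expected a high barrier.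

Then the geometry. The forecaster pictured N8 close to bonded to C4 at the transition state, with nitrogen still attached to C3. It expected O6 to be closing on C3 there, and that this contact would be the longer of the two new bonds. The forecaster reasoned that one bond almost made should put the transition state late.

Bond orders (Wiberg, IAO basis) and IAO charges are ours, at B3LYP-D3(BJ)/def2-SVP on the geometries of the RGD1 data set. The saddle point and the energies are that set's own: electronic energies at B3LYP-D3/TZVP in the gas phase, each side as the set optimised it, each molecule on its own. The set assigned the saddle point to this reaction with a trained classifier, and it reports no path followed from it at a DFT level.

I take the bonds one at a time. For the new bond at nitrogen, the optimised saddle point has an N8-C4 distance of 1.56 Å at the transition state. The forecast of 1.58 Å for N8-C4 came out 0.02 Å too long, which counts as a hit. I turn to the oxygen. The same structure shows a C3-O6 distance of 1.72 Å. On that contact, the forecast of 1.85 Å for C3-O6 came out 0.13 Å too long, which counts as a hit. The breaking bond completes the ring, with an N8-C3 distance of 1.71 Å.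

Lengths are one view. Bond orders are the other. Here the bond order of N8-C4 at the transition state, 0.80, is larger than that of C3-O6, 0.53. The breaking bond keeps an N8-C3 bond order of 0.64 at the transition state, and the former carbonyl shows a C4-O6 bond order of 1.08.

How far has each bond come? As shares: N8-C4 stands at 81% of its change in bond order, and C3-O6 stands at 52% of its change in bond order. For the third, N8-C3 stands at 46% of its change in bond order. I commit to the comparisons that the numbers allow. At the transition state, C3-O6 is less advanced than N8-C4. At the transition state, N8-C3 is less advanced than N8-C4. Averaged, the three forming and breaking bonds have made 60% of their change in bond order on average at the transition state. The spread among them is expressed as a synchronicity of 0.82 at the transition state. As to where the saddle point sits, the blind forecast that the transition state would be late does not hold: the saddle point is central.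

The energies remain. I take the balance of the two sides, and the calculation gives a reaction energy of -4.0 kcal/mol. The way back has a 44.3 kcal/mol reverse barrier above the product. The forward direction comes with a 40.3 kcal/mol barrier above the separate reactants. For this height, the blind forecast of 45.0 kcal/mol for the barrier came out 4.7 kcal/mol too high.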